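`C[C:9]1=[CH:1][CH:5]=[C:10](c2cccnc2)[CH2:8][S:3](=O)(=O)[CH2:7]1`

C8-S3 and C7-S3 are the two bonds that have to be broken, and no bond has to be made between atoms that are unconnected in the reactant: `C[C:9]1=[CH:1][CH:5]=[C:10](c2cccnc2)[CH2:8][S:3](=O)(=O)[CH2:7]1>>C[C:9](/[CH:1]=[CH:5]\[C:10](c1cccnc1)=[CH2:8])=[CH2:7].O=[S:3]=O`.

The step drawn here, read from left to right, is a cheletropic loss of sulfur dioxide from a 2,7-dihydrothiepine 1,1-dioxide to a hexa-1,3,5-triene whose middle double bond is cis along the chain.

The reactant `C[C:9]1=[CH:1][CH:5]=[C:10](c2cccnc2)[CH2:8][S:3](=O)(=O)[CH2:7]1` is a seven-membered ring of six carbon atoms and one sulfur atom. S3 carries two doubly bonded oxygen atoms, and its two ring neighbours are the methylene carbons C7 and C8. Each of these bears two hydrogen atoms; on its other side, C7 is bonded to C9 and C8 to C10. Along the ring from C9 to C10, the bonds C1-C9 and C10-C5 are drawn double, with the single bond C5-C1 between them. C9 carries a methyl group, and C10 carries a pyridyl group, attached through the ring carbon next but one to the pyridine nitrogen. C1 and C5 bear one hydrogen atom each.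

S3, with its two oxygen atoms, ends as sulfur dioxide, `O=S=O`, a separate molecule that contains no carbon. The six former ring carbons make up the open chain of `[CH2:7]=[C:9](C)/[CH:1]=[CH:5]\[C:10](=[CH2:8])c1cccnc1`, and C7 and C8 are now its terminal methylene carbons. In this chain, C9-C7, C5-C1 and C8-C10 each rise to a double bond, whereas C1-C9 and C10-C5 each drop to a single bond.

In this class one molecule passes through the saddle point; its barriers here are measured from the reactant at its lowest located minimum, at B3LYP-D3(BJ)/def2-SVP, gas phase, on that level's own geometries and harmonic frequencies. No vibration is ever at rest; what all of them keep at absolute zero is the zero-point energy, and its change enters the barrier. -2.6 kcal/mol: that is the correction of this step, whose barrier is 22.7 kcal/mol in electronic energy and 20.1 kcal/mol with zero-point energy. Four in five of 109 counted steps of the class show a correction from -3.0 kcal/mol to -2.5 kcal/mol, median -2.7 kcal/mol; this step's correction lies inside that range. On a further step of the class take 2.7 kcal/mol off the electronic barrier and keep a margin of 0.3 kcal/mol: that held in at least four of five counted steps. The rule's answer for this step is 20.0 kcal/mol, the calculated barrier 20.1 kcal/mol; they part by 0.1 kcal/mol: inside the margin. This step's electronic barrier is better taken from ωB97M-V/def2-TZVP, which on the same geometries gives 38.5 kcal/mol.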